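Question: for the step below, how far does the barrier differ from one level of theory to the next, with all geometries taken from one level?

In `[N-:6]=[N+:5]=[O:3].C[C:1](C)=[CH:4]C1CCCC1>>C[C:1]1(C)[N:6]=[N:5][O:3][C@@H:4]1C1CCCC1`, C1 of the alkene carries two methyl groups, and C4 carries one hydrogen and a cyclopentyl group, a ring of five carbons. The other partner, `[N-:6]=[N+:5]=[O:3]`, is a chain of three atoms: N6 has a formal negative charge, N5 in the middle has a formal positive charge, and O3 stands at the other end. Read across the arrow, two bonds form: O3-C4 closes on the carbon with the cyclopentyl group, and N6-C1 closes on the carbon with the two methyl groups. C4-C1 drops to a single bond, and O3-N5 drops to a single bond. At the saddle point the reacting atoms form a ring of five atoms. The step drawn here, read from left to right, is a 1,3-dipolar cycloaddition of nitrous oxide to an alkene.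

The saddle point and the minima on both sides were optimised at B3LYP-D3(BJ)/def2-SVP in the gas phase. Every other level in this answer is a single point on those geometries. How high is the barrier at each level, and how far does each level stand from the level of the geometries? Unless something else is named, an energy here is an electronic energy at B3LYP-D3(BJ)/def2-SVP in the gas phase and a barrier is counted from the separated molecules.

What does a change of basis set alone do to the barrier? With B3LYP-D3(BJ)/def2-SVP as the reference, B3LYP-D3(BJ)/6-31G(d)//B3LYP-D3(BJ)/def2-SVP gives a barrier, counted from the separated molecules, that is 1.8 kcal/mol lower, in electronic energy in the gas phase. A second basis set, with the dispersion term kept, brings the next shift: with B3LYP-D3(BJ)/def2-SVP as the reference, B3LYP-D3(BJ)/def2-TZVP//B3LYP-D3(BJ)/def2-SVP gives a barrier, counted from the separated molecules, that is 3.6 kcal/mol higher, in electronic energy in the gas phase. And what is the part of the dispersion term at the reference basis set? At B3LYP-D3(BJ)/def2-SVP, in electronic energy, the D3(BJ) dispersion term lowers the barrier, counted from the separated molecules, by 6.9 kcal/mol. The next level omits the dispersion term and also uses another basis set. With B3LYP-D3(BJ)/def2-SVP as the reference, B3LYP/6-31G(d)//B3LYP-D3(BJ)/def2-SVP gives a barrier, counted from the separated molecules, that is 5.1 kcal/mol higher, in electronic energy in the gas phase. The remaining level has another functional and another basis set at once. With B3LYP-D3(BJ)/def2-SVP as the reference, M06-2X/6-311+G(d,p)//B3LYP-D3(BJ)/def2-SVP gives a barrier, counted from the separated molecules, that is 4.2 kcal/mol higher, in electronic energy in the gas phase.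

Now the barriers themselves, in the same sequence. The reference in the calculation is a barrier of 22.6 kcal/mol at B3LYP-D3(BJ)/def2-SVP in the gas phase, in electronic energy, above the separated molecules. The first change of basis set gives a barrier of 20.8 kcal/mol at B3LYP-D3(BJ)/6-31G(d)//B3LYP-D3(BJ)/def2-SVP in the gas phase, in electronic energy, above the separated molecules. With the second basis set the saddle point stands at a barrier of 26.2 kcal/mol at B3LYP-D3(BJ)/def2-TZVP//B3LYP-D3(BJ)/def2-SVP in the gas phase, in electronic energy, above the separated molecules. Leaving out the dispersion term at the reference basis set yields a barrier of 29.5 kcal/mol at B3LYP/def2-SVP//B3LYP-D3(BJ)/def2-SVP in the gas phase, in electronic energy, above the separated molecules. The next level has a barrier of 27.7 kcal/mol at B3LYP/6-31G(d)//B3LYP-D3(BJ)/def2-SVP in the gas phase, in electronic energy, above the separated molecules. The remaining level comes out at a barrier of 26.8 kcal/mol at M06-2X/6-311+G(d,p)//B3LYP-D3(BJ)/def2-SVP in the gas phase, in electronic energy, above the separated molecules.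

What energy separates the two sides of the step at each of these levels? The reference here is a -10.0 kcal/mol reaction energy at B3LYP-D3(BJ)/def2-SVP in the gas phase, in electronic energy, between the separate, relaxed molecules of the two sides. The first change of basis set gives a -14.0 kcal/mol reaction energy at B3LYP-D3(BJ)/6-31G(d)//B3LYP-D3(BJ)/def2-SVP in the gas phase, in electronic energy, between the separate, relaxed molecules of the two sides. The second basis set yields a -5.2 kcal/mol reaction energy at B3LYP-D3(BJ)/def2-TZVP//B3LYP-D3(BJ)/def2-SVP in the gas phase, in electronic energy, between the separate, relaxed molecules of the two sides. Leaving out the dispersion term at the reference basis set, the calculation has a -2.9 kcal/mol reaction energy at B3LYP/def2-SVP//B3LYP-D3(BJ)/def2-SVP in the gas phase, in electronic energy, between the separate, relaxed molecules of the two sides. The next level shows a -6.9 kcal/mol reaction energy at B3LYP/6-31G(d)//B3LYP-D3(BJ)/def2-SVP in the gas phase, in electronic energy, between the separate, relaxed molecules of the two sides. The remaining level comes out with a -17.8 kcal/mol reaction energy at M06-2X/6-311+G(d,p)//B3LYP-D3(BJ)/def2-SVP in the gas phase, in electronic energy, between the separate, relaxed molecules of the two sides.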